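On the diene `CO[C:1]([CH:6]=[CH2:2])=[CH2:8]`, a methoxy group sits on C1, an inner carbon of the four-carbon chain C2, C6, C1, C8. C1 is double-bonded to the methylene end C8 and joined by a single bond to C6, which carries one hydrogen and is double-bonded to the other methylene end, C2. C2, C6 and C8 carry no substituent. The alkene `CO/[CH:9]=[CH:3]/[N+](=O)[O-]` has two substituted carbons: C9 bears a methoxy group through its oxygen, and C3 bears a nitro group through its nitrogen, which is drawn with a formal positive charge beside a negatively charged oxygen. Each of these two carbons also carries one hydrogen, and the two groups lie on opposite sides of the C9-C3 double bond. The methylene end C2 meets the methoxy-bearing C9, where the new bond C2-C9 forms, and the methylene end C8 meets the nitro-bearing C3, where the new bond C8-C3 forms. In the same step C6-C1 rises to a double bond, while C2-C6, C1-C8 and C9-C3 each drop to a single bond. Nothing leaves either molecule, and the product holds every atom of both reactants. At the transition state the reacting atoms form a ring of six atoms, and the path is exo. The product `CO[C:1]1=[CH:6][CH2:2][C@@H:9](OC)[C@H:3]([N+](=O)[O-])[CH2:8]1` is a six-membered carbocycle with the ring sequence C1, C6, C2, C9, C3, C8. The methoxy group of the diene stays on C1, a carbon of the one ring double bond, so this part of the product is an enol ether. The second methoxy group stays on C9, a ring carbon next to the methylene carbon C2. The nitro group stays on C3, which stands between C9 and the methylene carbon C8. C9 and C3 are the two stereocentres of the product, each drawn with a defined configuration. A card of this reaction's class is counted over 50 reactions that we have computed ourselves, each with a path that joins its two ends; each is, as drawn, a Diels-Alder reaction; all of them are computed here along the path that puts the dienophile's carbonyl, cyano or nitro group exo (away from the diene's inner carbons) and places the carbon that bears it 1,3 to the diene's substituted carbon on the new ring, and pair a 2-substituted open-chain diene with an (E)-1,2-disubstituted alkene. At ωB97M-V/def2-TZVP//B3LYP-D3(BJ)/def2-SVP in the gas phase, all energies are electronic; a barrier counts from the separated molecules. The card's barriers have a median of 19.4 kcal/mol; eight of ten lie between 16.4 kcal/mol and 24.2 kcal/mol. As an estimate for a member left out, the median of the others has a mean absolute error of 2.6 kcal/mol; for 54% of the members it lies within two kcal/mol. This reaction's own estimate, made without it, is 19.3 kcal/mol. The barrier from the calculation itself is 24.6 kcal/mol. This barrier lies over the upper end of the span in which eight of ten of the card's barriers lie. The estimate is 5.3 kcal/mol too low; this miss is larger than the card's mean error, 2.6 kcal/mol. At the saddle point, for C2-C9 eight of ten of the card's reactions have 2.07 Å to 2.18 Å, the card estimates 2.13 Å, and the calculation gives 2.07 Å; for C8-C3 eight of ten of the card's reactions have 2.26 Å to 2.47 Å, the card estimates 2.38 Å, and the calculation gives 2.27 Å. As judged by how far its bonds have changed, the saddle point is central.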